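I want the bonds first. I lay out the step here. `[Pd:1]([C@@H:2]([CH2:5]c1cc2c(NC(=O)O[C@]2(C#CCCC)C(F)(F)F)c(O)c1)C(OC)=O)(<-[P:6](C)(C(C)(C)C)C(C)(C)C)[Cl:4]>>[PdH:1]<-1([Cl:4])(<-[P:6](C(C)(C)C)(C)C(C)(C)C)<-[CH:2](C(=O)OC)=[CH:5]1c1cc2[C@@](C(F)(F)F)(OC(Nc2c(O)c1)=O)C#CCCC` As drawn, Pd1-H5 forms, and C5-H5 breaks; C5 joins Pd1 as part of the bound alkene. In kind, the step is a beta-hydride elimination at palladium. Then I take stock of the metal. The ligands on Pd1 at the start include di-tert-butylmethylphosphine and chloride. At the start H5 and C5 are held by Pd1 in an agostic contact that is not drawn. On Pd1, C2 lies opposite P6 at the start and the former H5 opposite Cl4 at the end, and no rearranged form was examined. The ester sits on C2. The aryl ring sits on C5, and the phenol and the trifluoromethyl group lie out on that ring system. I note where the numbers come from. The neural network potential OrbMol v2 supplied both geometries and energies.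

The forecaster had the drawing, the kind of step and a note on the starting form, and no number. It judged the start to be well along the path already: the open site on Pd1 was filled by the C5-H5 contact, no ligand had to leave, no rotation was needed, and H5 only had to slide from C5 onto the metal. It took the site opposite chloride to be a good home for a developing hydride, and it thought the strongly donating phosphine opposite C2 weakened the Pd1-C2 bond and helped that carbon become part of an alkene. It reckoned the electron-rich phosphine pushed density towards the metal and helped cleave the carbon-hydrogen bond, while the ester made C2 a poorer donor and the aryl group on C5 steadied the growing alkene. It set the phenol and the ring with the trifluoromethyl group aside as remote, and it allowed a little cost for crowding around the alkene. From all this it settled on a cheap step, with the prior activation of the agostic contact keeping the barrier low, and it placed the saddle fairly late, with H5 near a finished hydride and C5-H5 clearly broken but still in contact.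

Now I open the calculation and set it beside that forecast. OrbMol v2 aims to copy ωB97M-V/def2-TZVPD, and a small network trained at this level on similar steps corrected the electronic energies. I go to the energies. Gas-phase electronic energy is meant, counted from the starting form. The step takes a climb of 1.9 kcal/mol to the saddle point. A single initial conformer stands behind the barrier. I hold the forecast's barrier against that. For the barrier the forecast was 5.0 kcal/mol, 3.1 kcal/mol too high. Then the end of the step. The end lies at -0.3 kcal/mol against the start, which counts as level. In one direction, forward or back, the barrier is near the error of the method. Zero-point energy is not part of the electronic energies, while a hydrogen moves in this step. I keep both cautions in mind.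

Now the geometry. I follow the breaking bond first. C5-H5 is 1.24 Å in the first minimum and 1.66 Å at the saddle point. The guess for C5-H5 at the saddle, 1.47 Å, lay 0.19 Å too short. I follow the forming bond next. Pd1-H5 is 1.55 Å at the saddle and 1.52 Å in the second minimum. The guess for Pd1-H5 in the transition structure, 1.62 Å, came out 0.07 Å too long. I check the carbons on the metal. Pd1-C5 goes from 2.26 Å in the first minimum to 2.26 Å at the transition state. In the first minimum Pd1-C2 is 2.05 Å, at the transition state 2.15 Å, in the second minimum 2.28 Å. The carbon pair comes after that. In the first minimum C2-C5 is 1.47 Å, at the transition state 1.41 Å, in the second minimum 1.36 Å. I finish the tour of the metal with its ligands. In the first minimum Pd1-P6 is 2.35 Å, at the saddle point 2.31 Å, in the second minimum 2.27 Å. Pd1-Cl4 runs from 2.32 Å through 2.37 Å in the transition state to 2.41 Å. I take the angle at H5. The angle C5-H5-Pd1 passes from 89° at the saddle to 74° in the second minimum. I picture the finished alkene. The bound alkene ends with its two groups on opposite sides of the double bond.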